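What the forecaster had: the structures of both partners, the bonds that change, the level and the medium. What it lacked: every number of the calculation. Drawn out, the step is `O=C1CC[N+:9](=[CH2:2])[N-:5]1.OC[C:7]#[CH:6]>>O=C1CC[N:9]2[CH2:2][C:7](CO)=[CH:6][N:5]12`. As drawn, from left to right, this step is a 1,3-dipolar cycloaddition of an azomethine imine to an alkyne. Partner A is `[CH2:2]=[N+:9]1CCC(=O)[N-:5]1`, which bears C2, N5 and N9, and partner B is `[CH:6]#[C:7]CO`, which bears C6 and C7.

Reading the drawing comes next. In partner A the methylene carbon C2 is double-bonded to the ring nitrogen N9, which carries a formal plus charge. N9 is bonded to N5, which carries a formal minus charge and is also bonded to the carbonyl carbon of the ring. The ring of partner A has five members: two nitrogens, the carbonyl carbon and two methylene carbons. In partner B the terminal carbon C6 carries a hydrogen and is triple-bonded to C7, which bears the hydroxymethyl group. Two bonds form, C2-C7 and N5-C6. C2-N9 drops to a single bond, and C7-C6 drops to a double bond. The product has two five-membered rings that share the nitrogen-nitrogen bond.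

The forecaster pictured C2 as the softer, carbon-like end of the dipole and its most electrophilic site. The forecaster thought that N5 was the nucleophilic end, and that the neighbouring carbonyl group deactivated it somewhat. It reasoned that the hydroxymethyl group polarized the alkyne and made C7 the more nucleophilic carbon, which is probably mistaken: in such an alkyne the terminal carbon, C6, is usually the more nucleophilic one. On the forecaster's premise, the C2-C7 contact should be the shorter one at the transition state, with the N5-C6 distance noticeably longer. Both forming bonds should still be long there. The forecaster judged that the alkyne carried no strong activator, and that the hydroxymethyl group gave only a mild push. It concluded that the barrier should not be low. The forecaster reasoned that two pi bonds would become two sigma bonds, and that the charge separation of the dipole would be quenched. It inferred a strongly exothermic step, and that such a step should have an early transition state.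

Now to the calculation, starting with the shape of the path. The path runs in one stage, and the saddle point on it has a single imaginary frequency of 377i cm-1. How long are the two contacts there? The optimised structure has a C2-C7 distance of 2.23 Å at the transition state. The forecast of 2.22 Å for C2-C7 was 0.01 Å too short, which counts as a hit. On the nitrogen side the same structure has an N5-C6 distance of 2.22 Å. The forecast of 2.50 Å for N5-C6 was 0.28 Å too long. A note on the motion at the saddle point: of the stretching of the two forming bonds in the imaginary mode, C2-C7 makes up 67%, and of the stretching of the two forming bonds in the imaginary mode, N5-C6 makes up 33%. What do these two distances look like at the other end? The product end of the path has a C2-C7 distance of 1.52 Å at the product end of the path and an N5-C6 distance of 1.39 Å.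

Energies next, and the convention for all of them goes down here once. Unless the sentence names something else, read every energy as electronic energy at ωB97M-V/def2-TZVP on geometries from B3LYP-D3(BJ)/def2-SVP in the gas phase and every barrier as measured from the separated molecules. Reaching the saddle geometry costs something on each side. The electronic distortion energy of partner A at B3LYP-D3(BJ)/def2-SVP in the gas phase, 11.2 kcal/mol, is larger than that of partner B, 8.8 kcal/mol. Set against that cost stands an electronic interaction energy of -14.9 kcal/mol between the two distorted partners at the transition state at B3LYP-D3(BJ)/def2-SVP in the gas phase. How high is the climb overall? The barrier in electronic energy above the separated molecules in the gas phase, always with the saddle point and the minima on both sides as optimised at B3LYP-D3(BJ)/def2-SVP, comes to 5.1 kcal/mol at B3LYP-D3(BJ)/def2-SVP, 9.1 kcal/mol at B3LYP-D3(BJ)/def2-TZVP, 8.1 kcal/mol at M06-2X/6-311+G(d,p), 6.2 kcal/mol at M06-2X/6-31G(d) and 9.2 kcal/mol at ωB97M-V/def2-TZVP. The blind forecast of 17.0 kcal/mol for the barrier in electronic energy above the separated molecules at ωB97M-V/def2-TZVP//B3LYP-D3(BJ)/def2-SVP in the gas phase was 7.8 kcal/mol too high. Between the two ends of the step the calculation has a -60.5 kcal/mol reaction energy in electronic energy between the separate, relaxed molecules of the two sides at ωB97M-V/def2-TZVP//B3LYP-D3(BJ)/def2-SVP in the gas phase. And the orbitals? Across the two partners, the gap from the HOMO of partner B to the LUMO of partner A at B3LYP-D3(BJ)/def2-SVP, 5.8 eV, is smaller than the gap from the HOMO of partner A to the LUMO of partner B at B3LYP-D3(BJ)/def2-SVP, 6.6 eV.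

Last comes the look of the saddle point, and for that the bonding scheme has to be fixed. The charges are IAO charges and the bond orders are of Wiberg's kind, in the IAO basis, at B3LYP-D3(BJ)/def2-SVP. For the two new bonds, the bond order of C2-C7 at the transition state, 0.32, and that of N5-C6, 0.28, are about the same. Among the bonds already drawn in the partners, the saddle point has a bond order of 1.41 for C2-N9 at the transition state and a bond order of 2.50 for C7-C6. How much of the change in bonding is done at this point? C2-C7 has covered 31% of the way to its product bond order, and N5-C6 has covered 26% of the way to its product bond order. Across both, the two forming bonds have made 28% of their change in bond order on average. As for where the saddle point sits on the path, the blind forecast that the transition state would be early holds: the saddle point is early.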